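`CN(C)C(=O)[CH:7]=[N+:2]=[N-:8].COC(=O)OC[C:9]#[CH:4]`

Five atoms make up the ring in which the bonds change: C7, N2 and N8 of the diazo compound, and C4 and C9 of the alkyne. The reaction as drawn is `CN(C)C(=O)[CH:7]=[N+:2]=[N-:8].COC(=O)OC[C:9]#[CH:4]>>COC(=O)OC[C:9]1=[CH:4][N:8]=[N:2][C@H:7]1C(=O)N(C)C`. The step drawn here, read from left to right, is a 1,3-dipolar cycloaddition of a diazo compound to an alkyne. On the left, C7 carries one hydrogen and the dimethylamide group, and it is joined by a double bond to N2, the central nitrogen, which bears the formal positive charge. N8, the terminal nitrogen, bears the formal negative charge. In the alkyne, C4 is the terminal carbon with its hydrogen, and C9 is the internal carbon, attached to a methylene group whose oxygen belongs to the methyl carbonate. Reading the two sides of the arrow against each other, two bonds form: C7-C9 and N8-C4. C7 and N8 are the two ends of the three-atom diazo unit, and C9 and C4 are the two ends of the triple bond, so each end gains one new neighbour and the five atoms close a ring. C7-N2 drops to a single bond. C9-C4 goes from a triple to a double bond and stays in the ring. In the drawn ring, C9 still carries the methylene group with the carbonate, C4 keeps its hydrogen, and C7, now a stereocentre, keeps its hydrogen and the dimethylamide group; N2 and N8 stand next to each other between C7 and C4. All atoms of both partners stand in the drawn product. The path has a single stage. The level is B3LYP-D3(BJ)/def2-SVP in the gas phase, the energies are given in electronic energy and a barrier is counted from the complex of the two partners, unless something else is named. Bond orders are Wiberg bond orders in the IAO basis. The atoms to look at along the path are C7 and C9, which close one new bond, and N8 and C4, which close the other. 25% of the way along the stretch of the path in which the bonds change, the electronic energy at B3LYP-D3(BJ)/def2-SVP in the gas phase lies 18.1 kcal/mol above the complex of the two partners; C7-C9 measures 2.36 Å (bond order 0.20), N8-C4 measures 2.32 Å (0.20). Where, along this stretch, does the transition state lie? 34% of the stretch of the path in which the bonds change lies before the transition state. How high does it stand? The calculation finds a 19.1 kcal/mol barrier at B3LYP-D3(BJ)/def2-SVP in the gas phase, in electronic energy, above the complex of the two partners. Beside it stands a 21.5 kcal/mol barrier at ωB97M-V/def2-TZVP//B3LYP-D3(BJ)/def2-SVP in the gas phase, in electronic energy, above the complex of the two partners. How far have the forming bonds come at this saddle point? At the transition state the two forming bonds stand, on average, at 28% of their change in bond order; under 40% counts as early and over 60% as late, so it is early; the per cent of the stretch measures something else, the place on the way. The two new bonds C7-C9 and N8-C4 are the ones to read again. 99% of the way along the stretch of the path in which the bonds change, the electronic energy at B3LYP-D3(BJ)/def2-SVP in the gas phase lies 36.8 kcal/mol below the complex of the two partners; C7-C9 measures 1.56 Å (bond order 0.98), N8-C4 measures 1.52 Å (1.04). The point at 99% of that stretch is not the path's end: its energy stands 7.6 kcal/mol above the minimum at the product end of the path. The calculation gives a reaction energy of -44.4 kcal/mol at B3LYP-D3(BJ)/def2-SVP in the gas phase, in electronic energy, between the minima at the two ends of the path.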